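A: In `CO[C:1](=[O:2])[CH-:8][N+:9]#[C:6]c1ccc(C(C)=O)cc1>>CO[c:1]1[o:2][c:6](-c2ccc(C(C)=O)cc2)[n:9][cH:8]1`, C6-O2 has to form, and no bond is drawn as breaking.

B: What else differs between the two drawings?

A: C1-O2 drops to a single bond, and C8-C1 gains double-bond character. C6-N9 is drawn triple in the reactant and sits inside the ring of the product. C8 carries the formal negative charge and N9 the formal positive charge. A methoxy group sits on C1, and an aryl ring bearing an acetyl group sits on C6.

A: As drawn, from left to right, this step is a ring closure of a C-acyl nitrile ylide to an oxazole.

B: The product holds a five-membered ring. How near has O2 come to C6 at the saddle point?

A: The optimised saddle point shows a C6-O2 distance of 2.25 Å at the transition state, and the closed ring has a C6-O2 distance of 1.38 Å at the product end of the path.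

B: How far has that bond come in electronic terms, and where do its neighbours stand?

A: Here, charges are IAO charges and bond orders are Wiberg bond orders in the IAO basis, at B3LYP-D3(BJ)/def2-SVP. The saddle point has a bond order of 0.22 for C6-O2 at the transition state, and C6-O2 has covered 19% of the way to its product bond order. Around it, the optimised structure has a bond order of 1.53 for C1-O2, a bond order of 2.09 for C6-N9 and a bond order of 1.19 for C8-C1.

B: Where does that place the saddle point between reactant and product?

A: This is an early transition state, and along the path the bonds change in one stage.

B: Does charge shift between the two atoms that are joining?

A: The path opens with O2 with a charge of -0.51 e at the reactant end of the path and C6 with a charge of 0.16 e. The saddle point has O2 with a charge of -0.50 e at the transition state and C6 with a charge of 0.23 e.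

B: How high is the climb to that point?

A: For the heights, energies are given in electronic energy at ωB97M-V/def2-TZVP//B3LYP-D3(BJ)/def2-SVP in the gas phase and a barrier is counted from the reactant at its lowest located minimum, unless something else is named. The calculation finds a barrier that comes to 5.1 kcal/mol above the reactant at its lowest located minimum, in electronic energy at ωB97M-V/def2-TZVP//B3LYP-D3(BJ)/def2-SVP in the gas phase.

B: Does a surrounding medium change that height?

A: The barrier, counted from the reactant at its lowest located minimum, rises by 2.5 kcal/mol on the way from the gas phase into the SMD (solvation model based on density) continuum model of acetonitrile, at B3LYP-D3(BJ)/def2-SVP, in electronic energy.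

B: And where does the step end?

A: The ring closure ends with a reaction energy of -30.7 kcal/mol between the reactant and the product, each at its lowest located minimum, in electronic energy at ωB97M-V/def2-TZVP//B3LYP-D3(BJ)/def2-SVP in the gas phase.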